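The ring of atoms in which the bonds change has five members at the saddle point of `C[CH2:2][CH2:8][NH:9][CH:4](N)NN>>NN[C:4](=[NH2+])[NH:9][CH2-:8].C[CH3:2]`: C2, H4, C4, N9 and C8. What can be read from the two sides of that reaction before any calculation is trusted? On the left, C4 carries H4, an amino group, a hydrazino group and N9. N9 is bonded to C8, C8 to C2, and C2 to a methyl group. On the right stand two molecules. The new bond C2-H4 forms, C8-C2 breaks and C4-H4 breaks, so ethane leaves. The other product is drawn with a formal negative charge on C8 and a formal positive charge on the nitrogen doubly bonded to C4.

Where do the energies of this step rest? The saddle point and the minima on both sides were optimised at B3LYP-D3(BJ)/def2-SVP, and every other level here is a single point on those geometries. So three things have to be known. How high is the barrier at each level? What is the reaction energy at each? How large is each shift?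

First the terms must be pinned down: unless something else is named, an energy here is an electronic energy at B3LYP-D3(BJ)/def2-SVP in the gas phase, and a barrier is counted from the minimum at the reactant end of the path. For the starting figure, the calculation gives a barrier in electronic energy above the minimum at the reactant end of the path at B3LYP-D3(BJ)/def2-SVP in the gas phase that comes to 80.7 kcal/mol. Removing the dispersion term leaves a barrier in electronic energy above the minimum at the reactant end of the path at B3LYP/def2-SVP//B3LYP-D3(BJ)/def2-SVP in the gas phase that comes to 81.2 kcal/mol. With both parts of the level's name replaced, the calculation arrives at a barrier in electronic energy above the minimum at the reactant end of the path at M06-2X/def2-TZVP//B3LYP-D3(BJ)/def2-SVP in the gas phase that comes to 88.6 kcal/mol. A further single point returns a barrier in electronic energy above the minimum at the reactant end of the path at ωB97M-V/def2-TZVP//B3LYP-D3(BJ)/def2-SVP in the gas phase that comes to 89.2 kcal/mol.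

Does the other end of the path deserve the same scrutiny? The step carries a 45.7 kcal/mol reaction energy in electronic energy between the minima at the two ends of the path at B3LYP-D3(BJ)/def2-SVP in the gas phase. Removing the dispersion term leaves a 43.9 kcal/mol reaction energy in electronic energy between the minima at the two ends of the path at B3LYP/def2-SVP//B3LYP-D3(BJ)/def2-SVP in the gas phase. The two remaining single points give a 51.6 kcal/mol reaction energy in electronic energy between the minima at the two ends of the path at M06-2X/def2-TZVP//B3LYP-D3(BJ)/def2-SVP in the gas phase and a 53.7 kcal/mol reaction energy in electronic energy between the minima at the two ends of the path at ωB97M-V/def2-TZVP//B3LYP-D3(BJ)/def2-SVP in the gas phase.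

Now the barrier again, this time as shifts, each one checked separately. At B3LYP-D3(BJ)/def2-SVP, in electronic energy, the D3(BJ) dispersion term moves the barrier, counted from the minimum at the reactant end of the path, by 0.5 kcal/mol, which counts as about the same. Next, going from B3LYP-D3(BJ)/def2-SVP to M06-2X/def2-TZVP//B3LYP-D3(BJ)/def2-SVP, in electronic energy in the gas phase, raises the barrier, counted from the minimum at the reactant end of the path, by 7.9 kcal/mol. Finally, going from B3LYP-D3(BJ)/def2-SVP to ωB97M-V/def2-TZVP//B3LYP-D3(BJ)/def2-SVP, in electronic energy in the gas phase, raises the barrier, counted from the minimum at the reactant end of the path, by 8.5 kcal/mol.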